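`CC(=O)/[CH:7]=[CH:3]\[CH:4]=[CH:6]/[CH:2]=[CH2:8]>>CC(=O)[C@H:7]1[CH2:8][CH:2]=[CH:6][CH:4]=[CH:3]1`

`F/[CH:7]=[CH:3]\[CH:4]=[CH:6]/[CH:2]=[CH2:8]>>F[C@@H:7]1[CH2:8][CH:2]=[CH:6][CH:4]=[CH:3]1`

Each of the two reactions drawn here, read from left to right, is a 6 pi electrocyclic ring closure.

What stays the same in both reactions is the carbon chain: six carbons in a row, running C7, C3, C4, C6, C2, C8, with double bonds at C3-C7, C6-C4 and C8-C2, and C8 as a bare methylene end. In the acetyl member and the fluoro member alike, C8-C7 forms and ties the two ends of the chain into a ring; no bond breaks. C3-C7, C6-C4 and C8-C2 each drop to a single bond, and C2-C6 and C4-C3 each rise to a double bond. The one group that is changed sits on C7: an acetyl group in the acetyl member, a fluorine atom in the fluoro member. C7 takes part in the new bond, which puts that group directly on a reacting atom. Each product is a six-membered ring with double bonds at C2-C6 and C4-C3, a methylene at C8, and the group on the ring carbon C7.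

Gaps of 1.0 kcal/mol or less are left uncalled; both members' barriers are counted from the reactant at its lowest located minimum; both levels are asked on one set of geometries, optimised at B3LYP-D3(BJ)/def2-SVP; the barriers are told in electronic energy, in the gas phase.

At M06-2X/def2-TZVP the barrier is 30.1 kcal/mol for the acetyl member and 33.3 kcal/mol for the fluoro member; between the two lies a gap of 3.2 kcal/mol, the acetyl member being the lower.

At ωB97M-V/def2-TZVP the calculation gives 30.1 kcal/mol for the acetyl member and 33.0 kcal/mol for the fluoro member; the gap is 2.9 kcal/mol, and the lower barrier is the acetyl member's.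

Between M06-2X/def2-TZVP and ωB97M-V/def2-TZVP the two barriers move by 0.0 kcal/mol (the acetyl member) and -0.3 kcal/mol (the fluoro member); the gap, the fluoro member's barrier less the acetyl member's, goes from +3.2 kcal/mol to +2.9 kcal/mol: a move of 0.3 kcal/mol.

Taking the counted pairs of the class together, 108 pairs of 88 reactions, a barrier's move has a median size of 0.2 kcal/mol, a gap's move one of 0.3 kcal/mol, and eight of ten gaps move by no more than 0.4 kcal/mol; counted over the 64 pairs whose gap is called at M06-2X/def2-TZVP: the same order at ωB97M-V/def2-TZVP in 50, the other order in none, too close to call in 14; this pair is one of those counted.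

Turning to a further pair of the class, the gap at ωB97M-V/def2-TZVP is usually found within 0.4 kcal/mol of the gap at M06-2X/def2-TZVP; against a gap's 0.3 kcal/mol, a barrier's own median move is 0.2 kcal/mol: no more; what is counted is how the change of level carries through a pair, not the error of either level.

For this pair the gap's move is 0.3 kcal/mol: within the 0.4 kcal/mol of eight in ten; the order of the two holds, with the acetyl member the lower at M06-2X/def2-TZVP as at ωB97M-V/def2-TZVP.

How often such an estimate holds was counted on some computed cases of the class; for further cases it may hold less often.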